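`CO[C:4]1=[CH:7][CH:1]=[CH:9]C1.N#C[CH:3]=[CH2:2]`

Let us start, as you always do, with the bonds. C4-C2 forms and C9-C3 forms: these are the two new bonds. Inside the diene, C4-C7 drops to a single bond, C1-C9 drops to a single bond, and between them C7-C1 rises to a double bond. In the alkene, C2-C3 drops to a single bond.

Who are the players? The diene is `CO[C:4]1=[CH:7][CH:1]=[CH:9]C1`, a ring of five carbon atoms that carries a methoxy group on C4. Its partner is `N#C[CH:3]=[CH2:2]`, with a cyano group on C3 and a methylene end at C2. Follow the labels and you see how the two are matched: the methylene end C2 goes to C4, the carbon with the methoxy group, and C3 goes to C9. The product is the bicycle `CO[C@@:4]12C[C@@H:9]([CH:1]=[CH:7]1)[C@@H:3](C#N)[CH2:2]2`.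

What does the saddle point look like? The reacting atoms C4, C7, C1, C9, C3 and C2 form a ring of six atoms there, and the approach is endo. The saddle point and the minima on both sides of it were optimised at B3LYP-D3(BJ)/def2-SVP; each of the other levels is a single point on those geometries.

Now the questions for today. How high is the barrier at the level of the geometries? What do the three other levels give for the very same step? And what does each say about the reaction energy?

Before any energy you need the convention: what follows is electronic energy at B3LYP-D3(BJ)/def2-SVP in the gas phase wherever nothing else is named, with each barrier counted from the separated molecules.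

Take the barriers in turn, the three basis sets under one functional and then the second functional. As the calculation has it, on the geometries optimised at B3LYP-D3(BJ)/def2-SVP, the saddle point's and those of the minima on both sides, the barrier in electronic energy above the separated molecules in the gas phase comes to 10.1 kcal/mol at B3LYP-D3(BJ)/def2-SVP, 9.4 kcal/mol at B3LYP-D3(BJ)/6-31G(d), 13.6 kcal/mol at B3LYP-D3(BJ)/def2-TZVP and 15.1 kcal/mol at ωB97X-D/6-311+G(d,p).

Next, the reaction energies, in the same order of levels. For the geometries' own level you get a reaction energy in electronic energy between the separate, relaxed molecules of the two sides at B3LYP-D3(BJ)/def2-SVP in the gas phase that comes to -24.6 kcal/mol. Then comes a reaction energy in electronic energy between the separate, relaxed molecules of the two sides at B3LYP-D3(BJ)/6-31G(d)//B3LYP-D3(BJ)/def2-SVP in the gas phase that comes to -25.8 kcal/mol. The third entry is a reaction energy in electronic energy between the separate, relaxed molecules of the two sides at B3LYP-D3(BJ)/def2-TZVP//B3LYP-D3(BJ)/def2-SVP in the gas phase that comes to -18.8 kcal/mol. The fourth is a reaction energy in electronic energy between the separate, relaxed molecules of the two sides at ωB97X-D/6-311+G(d,p)//B3LYP-D3(BJ)/def2-SVP in the gas phase that comes to -28.5 kcal/mol.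

Which way does each level shift the barrier, and by how much? For the second basis set, going from B3LYP-D3(BJ)/def2-SVP to B3LYP-D3(BJ)/6-31G(d)//B3LYP-D3(BJ)/def2-SVP, in electronic energy in the gas phase, moves the barrier, counted from the separated molecules, by 0.7 kcal/mol, which counts as about the same. For the third, going from B3LYP-D3(BJ)/def2-SVP to B3LYP-D3(BJ)/def2-TZVP//B3LYP-D3(BJ)/def2-SVP, in electronic energy in the gas phase, raises the barrier, counted from the separated molecules, by 3.5 kcal/mol. And for the other functional, going from B3LYP-D3(BJ)/def2-SVP to ωB97X-D/6-311+G(d,p)//B3LYP-D3(BJ)/def2-SVP, in electronic energy in the gas phase, raises the barrier, counted from the separated molecules, by 5.0 kcal/mol.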